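Notes on one step, azide plus alkyne, worked out from the drawing.

The azide `C[N:3]=[N+:5]=[N-:4]` is a chain of three nitrogens. N3 carries the methyl group, N5 in the middle carries the formal positive charge, and N4 at the open end carries the formal negative charge and no other group. The alkyne `FC(F)C[C:6]#[CH:8]` has two different ends. C8 carries a hydrogen, and C6 carries a methylene group whose neighbouring carbon holds the two fluorines. The change as drawn: `C[N:3]=[N+:5]=[N-:4].FC(F)C[C:6]#[CH:8]>>C[n:3]1[n:5][n:4][c:6](CC(F)F)[cH:8]1`.

The step drawn here, read from left to right, is a 1,3-dipolar cycloaddition of an azide to an alkyne.

Reading the labels across the arrow, N3 ends up bonded to C8, the carbon with the hydrogen, and N4 ends up bonded to C6, the carbon with the fluorinated chain. So two bonds form, N3-C8 and N4-C6. The product `C[n:3]1[cH:8][c:6](CC(F)F)[n:4][n:5]1` has a five-membered ring. Going round it, one meets N3, N5, N4, C6 and C8. The methyl group stays on N3, the fluorinated chain stays on C6, and C8 keeps its hydrogen. The ring also holds N3-N5, N5-N4 and C8-C6, three bonds that were already there in the partners.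

Conventions for what comes next: the level is B3LYP-D3(BJ)/def2-SVP in the gas phase, the energies are given in electronic energy and a barrier is counted from the complex of the two partners, unless something else is named, and by bond order is meant the Wiberg bond order in the IAO basis.

The atoms to look at are N3 with C8 and N4 with C6: at 25% of the stretch of the path in which the bonds change, the electronic energy at B3LYP-D3(BJ)/def2-SVP in the gas phase is 20.1 kcal/mol above the complex of the two partners, with N3-C8 at 2.22 Å (bond order 0.23), N4-C6 at 2.28 Å (0.22).

Where does the transition state lie? The transition state comes at 30% of the stretch of the path in which the bonds change.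

How high is the barrier? The calculation gives a 20.5 kcal/mol barrier in electronic energy above the complex of the two partners at B3LYP-D3(BJ)/def2-SVP in the gas phase. Right beside it stands a 23.9 kcal/mol barrier in electronic energy above the complex of the two partners at ωB97M-V/def2-TZVP//B3LYP-D3(BJ)/def2-SVP in the gas phase.

Which of N3-C8 and N4-C6 has come further at the transition state? At the transition state, N3-C8 and N4-C6 are about equally far along.

And how far along are the two forming bonds there? Early or late is judged here by the bond orders: on average the two forming bonds have come 22% of their way at the transition state (early under 40%, late over 60%), which makes it early; the place on the way, in per cent of the stretch, is a second measure.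

Same atoms again, N3 with C8 and N4 with C6: at 73% of the stretch of the path in which the bonds change, the electronic energy at B3LYP-D3(BJ)/def2-SVP in the gas phase is 16.7 kcal/mol below the complex of the two partners, with N3-C8 at 1.72 Å (bond order 0.90), N4-C6 at 1.68 Å (0.94).

The path goes on beyond the point at 73% of that stretch: the energy there is still 53.6 kcal/mol above the minimum at the product end of the path. The calculation puts the step at a -70.3 kcal/mol reaction energy in electronic energy between the minima at the two ends of the path at B3LYP-D3(BJ)/def2-SVP in the gas phase.

Do N3-C8 and N4-C6 change together or one after the other? Along the path N3-C8 and N4-C6 change together.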